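The forecaster could see the two drawn structures, the list of bonds that change and the method to be used; it could see no energy, no length and no geometry of the saddle point. The reactant `C[C@]12C[CH2:3][C@H:8](C1)[O:9]2` is a bicyclic ether in which C8 carries H8 and is bonded to O9 and to the methylene carbon C3. In the product `C[C@]1(C[CH3:3])C[C-:8]=[O+:9]1` a four-membered ring containing O9 and C8 remains, and an ethyl group stands on the quaternary carbon. Reading one structure against the other, C8-C3 breaks, C8-H8 breaks and C3-H8 forms, so that C3 becomes the methyl end of the ethyl group. C8 keeps two neighbours only, a ring carbon and O9, and is drawn with a negative formal charge beside a positive one on O9. The three reacting atoms C3, H8 and C8 form a three-membered ring at the transition state.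

The forecaster reasoned that a carbon-carbon bond and a carbon-hydrogen bond would be given up for one new carbon-hydrogen bond and a divalent carbon. It expected donation from the oxygen lone pair to soften this cost, but it still expected a product lying very high above the reactant. The forecaster inferred that the saddle point should therefore look like the product, with the hydrogen mostly transferred. It argued that the reverse step, insertion of the divalent carbon into a carbon-hydrogen bond, should be easy, so that the forward barrier should exceed the reaction energy by a small margin only. For the geometry, the forecaster expected the new bond from H8 to C3 to be close to its final length, and it expected the old bond from H8 to C8 to be stretched further than that.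

The geometry comes before the energies. The calculation places the saddle point at 1.53 Å for C3-H8 and 1.20 Å for C8-H8 and 2.29 Å for C8-C3 at the transition state. The starting values are C8-H8 at 1.10 Å at the reactant end of the path and C8-C3 at 1.54 Å. The motion across the saddle point has a single imaginary frequency of 1006i cm-1, and of the stretching of the three forming and breaking bonds in the imaginary mode, C3-H8 makes up 83%. How far each bond has changed needs a definition: bond orders are Wiberg bond orders in the IAO basis and charges are IAO charges, at B3LYP-D3(BJ)/def2-SVP. By that count, C8-C3 stands at 44% of its change in bond order at the transition state, whereas C3-H8 stands at 28% of its change in bond order. For the third bond, C8-H8 stands at 29% of its change in bond order. The calculation further gives that on average the three forming and breaking bonds stand at 34% of their change in bond order, and the path has a single stage.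

The energies need a convention as well: unless something else is named, an energy here is an electronic energy at ωB97M-V/def2-TZVP on geometries from B3LYP-D3(BJ)/def2-SVP in the gas phase, and a barrier is counted from the minimum at the reactant end of the path. The calculation gives a barrier of 76.0 kcal/mol in electronic energy above the minimum at the reactant end of the path at ωB97M-V/def2-TZVP//B3LYP-D3(BJ)/def2-SVP in the gas phase. For the step as a whole it gives a reaction energy of 44.6 kcal/mol in electronic energy between the minima at the two ends of the path at ωB97M-V/def2-TZVP//B3LYP-D3(BJ)/def2-SVP in the gas phase. At this level the barrier exceeds the reaction energy by more than the small margin that the forecaster expected.

The guesses can now be taken one at a time. On the height of the climb, the blind forecast of 85.0 kcal/mol for the barrier in electronic energy above the minimum at the reactant end of the path at ωB97M-V/def2-TZVP//B3LYP-D3(BJ)/def2-SVP in the gas phase came out 9.0 kcal/mol too high. On the place of the saddle point along the path, the blind forecast that the transition state would be late does not hold: the saddle point is early. On the new bond to the hydrogen, the blind forecast of 1.20 Å for C3-H8 at the transition state came out 0.33 Å too short. On the old bond to the hydrogen, the forecast of 1.45 Å for C8-H8 came out 0.25 Å too long.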